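I begin with what is drawn: `CC(C)c1cc[n:9]cc1.CO[CH2:5][Br:3]>>CO[CH2:5][n+:9]1ccc(C(C)C)cc1.[Br-:3]`. N9 sits in a six-membered ring with five carbons. The ring has an isopropyl group on the carbon opposite N9. Both carbons next to N9 carry only hydrogen. C5 is a methylene carbon. It bears Br3 and an oxygen, and that oxygen carries a methyl group. N9-C5 forms. C5-Br3 breaks. Two neutral molecules go in. A cation and a bromide anion come out, with the positive formal charge on N9.

The step drawn here, read from left to right, is a Menshutkin-type alkylation of an azine at nitrogen by an alkyl halide.

Now I ask what a forecaster would make of this with no calculation at hand. The forecaster pictured one concerted backside substitution. The forecaster reasoned that the oxygen lone pairs would stabilise positive character at C5 in the transition state. It expected bromide to be an excellent leaving group. The forecaster thought the isopropyl group would be a weak donor with no presence near N9. It expected a barrier below that of an unactivated primary bromide. The forecaster reasoned that making two ions from neutral molecules would be costly. It expected a polar solvent to stabilise both ions strongly. It thought the new bond to nitrogen would be strong. The forecaster expected a moderately exothermic step.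

Now I need an energy scale. What follows is electronic energy at ωB97M-V/def2-TZVP on geometries from B3LYP-D3(BJ)/ma-def2-SVP (with p functions on hydrogen) in a conductor-like polarizable continuum model of acetonitrile wherever nothing else is named, with each barrier counted from the separated molecules; the geometries were optimised in that medium too. How high is the climb? The calculation gives the step a 4.8 kcal/mol barrier in electronic energy above the separated molecules at ωB97M-V/def2-TZVP//B3LYP-D3(BJ)/ma-def2-SVP (with p functions on hydrogen) in a conductor-like polarizable continuum model of acetonitrile. The blind forecast of 12.0 kcal/mol for the barrier in electronic energy above the separated molecules at ωB97M-V/def2-TZVP//B3LYP-D3(BJ)/ma-def2-SVP (with p functions on hydrogen) in a conductor-like polarizable continuum model of acetonitrile lies 7.2 kcal/mol over the calculated value.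

That is bare electronic energy. I go on from there, one kind of energy at a time. Zero-point energy is the vibrational energy that a molecule keeps even in its lowest state. With that term included, I write a 4.9 kcal/mol barrier in electronic energy with zero-point energy above the separated molecules at ωB97M-V/def2-TZVP//B3LYP-D3(BJ)/ma-def2-SVP (with p functions on hydrogen) in a conductor-like polarizable continuum model of acetonitrile. Going from electronic energy to electronic energy with zero-point energy at B3LYP-D3(BJ)/ma-def2-SVP (with p functions on hydrogen) in a conductor-like polarizable continuum model of acetonitrile moves the barrier, counted from the separated molecules, by 0.1 kcal/mol, which counts as about the same.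

Next I have a 5.5 kcal/mol barrier in enthalpy above the separated molecules at ωB97M-V/def2-TZVP//B3LYP-D3(BJ)/ma-def2-SVP (with p functions on hydrogen) in a conductor-like polarizable continuum model of acetonitrile. Going from electronic energy to enthalpy at B3LYP-D3(BJ)/ma-def2-SVP (with p functions on hydrogen) in a conductor-like polarizable continuum model of acetonitrile moves the barrier, counted from the separated molecules, by 0.7 kcal/mol, which counts as about the same.

Then free energy, with every mode harmonic. The step now shows a 14.7 kcal/mol barrier in free energy (harmonic, 1 atm) above the separated molecules at ωB97M-V/def2-TZVP//B3LYP-D3(BJ)/ma-def2-SVP (with p functions on hydrogen) in a conductor-like polarizable continuum model of acetonitrile. Going from electronic energy to free energy (harmonic, 1 atm) at B3LYP-D3(BJ)/ma-def2-SVP (with p functions on hydrogen) in a conductor-like polarizable continuum model of acetonitrile raises the barrier, counted from the separated molecules, by 9.9 kcal/mol.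

I turn to the low modes. Handled after Grimme, they give a 16.9 kcal/mol barrier in free energy (low modes after Grimme, 1 atm) above the separated molecules at ωB97M-V/def2-TZVP//B3LYP-D3(BJ)/ma-def2-SVP (with p functions on hydrogen) in a conductor-like polarizable continuum model of acetonitrile. Going from electronic energy to free energy (low modes after Grimme, 1 atm) at B3LYP-D3(BJ)/ma-def2-SVP (with p functions on hydrogen) in a conductor-like polarizable continuum model of acetonitrile raises the barrier, counted from the separated molecules, by 12.1 kcal/mol.

The standard state is the remaining choice. For the harmonic kind I note a 12.8 kcal/mol barrier in free energy (harmonic, 1 M) above the separated molecules at ωB97M-V/def2-TZVP//B3LYP-D3(BJ)/ma-def2-SVP (with p functions on hydrogen) in a conductor-like polarizable continuum model of acetonitrile. For the low modes after Grimme I note a 15.0 kcal/mol barrier in free energy (low modes after Grimme, 1 M) above the separated molecules at ωB97M-V/def2-TZVP//B3LYP-D3(BJ)/ma-def2-SVP (with p functions on hydrogen) in a conductor-like polarizable continuum model of acetonitrile.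

Where do I count from? Until now, from the separated molecules. The two partners also form a complex, and that is a second starting point. Counted from there, the step has an 8.8 kcal/mol barrier in electronic energy above the complex of the two partners at ωB97M-V/def2-TZVP//B3LYP-D3(BJ)/ma-def2-SVP (with p functions on hydrogen) in a conductor-like polarizable continuum model of acetonitrile. In free energy the same count shows an 8.6 kcal/mol barrier in free energy (harmonic, 1 atm) above the complex of the two partners at ωB97M-V/def2-TZVP//B3LYP-D3(BJ)/ma-def2-SVP (with p functions on hydrogen) in a conductor-like polarizable continuum model of acetonitrile. With the low modes after Grimme I get an 8.2 kcal/mol barrier in free energy (low modes after Grimme, 1 atm) above the complex of the two partners at ωB97M-V/def2-TZVP//B3LYP-D3(BJ)/ma-def2-SVP (with p functions on hydrogen) in a conductor-like polarizable continuum model of acetonitrile. Counted from the complex of the two partners the barrier in electronic energy at B3LYP-D3(BJ)/ma-def2-SVP (with p functions on hydrogen) in a conductor-like polarizable continuum model of acetonitrile is 4.8 kcal/mol higher than counted from the separated molecules. Keep basis-set superposition in mind: with a double-zeta basis, partners that sit close use each other's basis functions, so the complex and the saddle point both come out a few kcal/mol too low relative to the separated molecules.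

Where does the step lead? I start with a reaction energy in electronic energy between the minima at the two ends of the path at B3LYP-D3(BJ)/ma-def2-SVP (with p functions on hydrogen) in a conductor-like polarizable continuum model of acetonitrile that comes to -22.8 kcal/mol. I then take a reaction energy in electronic energy between the minima at the two ends of the path at ωB97M-V/def2-TZVP//B3LYP-D3(BJ)/ma-def2-SVP (with p functions on hydrogen) in a conductor-like polarizable continuum model of acetonitrile that comes to -20.5 kcal/mol. I finish with a reaction energy in electronic energy between the separate, relaxed molecules of the two sides at ωB97M-V/def2-TZVP//B3LYP-D3(BJ)/ma-def2-SVP (with p functions on hydrogen) in a conductor-like polarizable continuum model of acetonitrile that comes to -18.7 kcal/mol. The blind forecast of -10.0 kcal/mol for the reaction energy in electronic energy between the separate, relaxed molecules of the two sides at ωB97M-V/def2-TZVP//B3LYP-D3(BJ)/ma-def2-SVP (with p functions on hydrogen) in a conductor-like polarizable continuum model of acetonitrile lies 8.7 kcal/mol over the calculated value.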